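Start with what sits where. One partner is `c1ccc([C:1]#[N+:8][CH2-:7])cc1`. Its C1 carries the phenyl ring and is bonded to N8, and N8 carries the positive formal charge. Beyond N8 stands C7, a methylene end with the negative formal charge. The other partner is `C/[CH:4]=[CH:3]\OC(F)(F)F`. Its C3 and C4 share the double bond. C3 carries the trifluoromethoxy group through its oxygen. C4 carries the methyl group. Each of these two carbons also has one hydrogen.

Now the bonds. I have two ends on each side: C1 and C7 on one, C3 and C4 on the other. A ring closes when each end finds a partner. I count two ways to pair them. I take them in turn.

One pairing is `c1ccc([C:1]#[N+:8][CH2-:7])cc1.C/[CH:4]=[CH:3]\OC(F)(F)F>>C[C@@H:4]1[CH2:7][N:8]=[C:1](c2ccccc2)[C@@H:3]1OC(F)(F)F`. Here C1-C3 forms and C7-C4 forms. The carbon with the trifluoromethoxy group stands beside C1 in the ring, and the methyl-bearing carbon stands beside C7. This path goes by the name trifluoromethoxy-bearing carbon at substituted carbon.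

The other pairing is `c1ccc([C:1]#[N+:8][CH2-:7])cc1.C/[CH:4]=[CH:3]\OC(F)(F)F>>C[C@H:4]1[C:1](c2ccccc2)=[N:8][CH2:7][C@H:3]1OC(F)(F)F`. Here C1-C4 forms and C7-C3 forms. Now the methyl-bearing carbon stands beside C1, and the trifluoromethoxy-bearing carbon stands beside the methylene C7. This path goes by the name trifluoromethoxy-bearing carbon at unsubstituted carbon.

On both paths C3-C4 drops to a single bond and C1-N8 drops from a triple to a double bond. Both products, `C[C@@H]1CN=C(c2ccccc2)[C@@H]1OC(F)(F)F` and `C[C@H]1C(c2ccccc2)=NC[C@H]1OC(F)(F)F`, hold a five-membered ring with one nitrogen in it. Two bonds form on each path. The paths differ in the pairing alone.

Which pairing has the lower barrier? What would the structures alone lead one to say? The forecaster reasoned that C1 was the most nucleophilic end of its molecule. The forecaster reasoned that the inductive pull of the trifluoromethoxy group would mark out C4 as the carbon for C1 to attack, which is probably mistaken, as an oxygen on C3 tends to leave C4 the more electron-rich carbon of the double bond. The forecaster thought that the phenyl-bearing C1 would approach the methyl-bearing C4 more easily than the carbon with the trifluoromethoxy group. The forecaster thought that the small methylene C7 would be the better neighbour for the trifluoromethoxy-bearing carbon. The forecaster expected that the trifluoromethoxy-bearing carbon at unsubstituted carbon path would have the lower barrier.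

Unless something else is named, barriers are counted from the separated molecules and given in electronic energy, in the gas phase, at ωB97M-V/def2-TZVP//B3LYP-D3(BJ)/def2-SVP. As to the two barriers, the blind forecast that the trifluoromethoxy-bearing carbon at unsubstituted carbon path would have the lower barrier does not hold: the barrier in electronic energy above the separated molecules at ωB97M-V/def2-TZVP//B3LYP-D3(BJ)/def2-SVP in the gas phase on the trifluoromethoxy-bearing carbon at substituted carbon path, 7.7 kcal/mol, and that on the trifluoromethoxy-bearing carbon at unsubstituted carbon path, 7.7 kcal/mol, are about the same. Setting the two side by side, the barrier in electronic energy above the separated molecules at ωB97M-V/def2-TZVP//B3LYP-D3(BJ)/def2-SVP in the gas phase of the trifluoromethoxy-bearing carbon at unsubstituted carbon path and that of the trifluoromethoxy-bearing carbon at substituted carbon path lie 0.0 kcal/mol apart, which counts as about the same. The trifluoromethoxy-bearing carbon at substituted carbon path and the trifluoromethoxy-bearing carbon at unsubstituted carbon path lie too close to name a winner.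

Now I go inside the two transition states. What has happened to the new bonds there? Bond orders are Wiberg bond orders in the IAO basis and charges are IAO charges, at B3LYP-D3(BJ)/def2-SVP. The transition state is early in both paths. I take the two new bonds of each path in turn. At the transition state of the trifluoromethoxy-bearing carbon at substituted carbon path, C7-C4 and C1-C3 are about equally far along. At the transition state of the trifluoromethoxy-bearing carbon at unsubstituted carbon path, C1-C4 and C7-C3 are about equally far along. The two paths are about the same in the mean share of their change in bond order that the two forming bonds have made, the charge on C1, the charge on C7 and the synchronicity, all at the transition state.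

What is left to read? The two carbons of the old double bond. I take their charges path by path. The calculation has a charge of 0.00 e on C3 at the transition state of the trifluoromethoxy-bearing carbon at substituted carbon path and a charge of -0.17 e on C4. The rival saddle point shows a charge of -0.03 e on C3 at the transition state of the trifluoromethoxy-bearing carbon at unsubstituted carbon path and a charge of -0.15 e on C4.

Next I go to the end of each path, with both rings closed. The reaction energy in electronic energy between the separate, relaxed molecules of the two sides at ωB97M-V/def2-TZVP//B3LYP-D3(BJ)/def2-SVP in the gas phase on the trifluoromethoxy-bearing carbon at substituted carbon path, -76.4 kcal/mol, is higher than that on the trifluoromethoxy-bearing carbon at unsubstituted carbon path, -77.9 kcal/mol.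

One last look at the barriers. The barrier in electronic energy above the separated molecules at B3LYP-D3(BJ)/def2-SVP in the gas phase on the trifluoromethoxy-bearing carbon at substituted carbon path, 4.0 kcal/mol, and that on the trifluoromethoxy-bearing carbon at unsubstituted carbon path, 4.7 kcal/mol, are about the same.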